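`[H]/N=[CH:7]/[N:9](C)/[N:8]=[N:6]\[H]`

A: Take the chain as drawn. N9 carries the methyl group and C7, and its third neighbour is N8. N8 is double-bonded to N6, and N6 bears a hydrogen. C7 bears a hydrogen of its own and a double bond to a nitrogen with one hydrogen. The step is `[H]/N=[CH:7]/[N:9](C)/[N:8]=[N:6]\[H]>>[H]/N=[CH:7]/[N+:8](=[N:6]/[H])[N-:9]C`.

B: Which bonds does that drawing ask for?

A: C7-N8 forms and N9-C7 breaks, so C7 moves from N9 to N8. No hydrogen moves. In the drawn product N8 has a positive formal charge and N9 a negative one, and N9 keeps the methyl group.

B: What would one expect from those structures alone?

A: The forecaster reasoned that a neutral chain going over to separated charges should put the product above the reactant. It expected a late transition state from that. The forecaster judged C7 to be electrophilic. It reasoned that the lone pair of N8 would attack C7 while N9-C7 was still largely intact. It expected C7-N8 to change before N9-C7.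

B: And the shape of the path, and its height?

A: The forecaster pictured C7 bridging both nitrogens and N9-C7 letting go only then. It expected two stages along the path for that reason. It argued that lost conjugation and separated charges should both add to the barrier. It guessed a value for the barrier from those costs.

B: What are the terms of the calculation?

A: Energies are given in electronic energy at B3LYP-D3(BJ)/def2-SVP in the gas phase, unless something else is named, and a barrier is counted from the minimum at the reactant end of the path. By bond order is meant the Wiberg bond order in the IAO basis, by charge the IAO charge.

B: Then begin at the start of the stretch. Where do C7-N8 and N9-C7 stand there?

A: At 1% of the stretch of the path in which the bonds change the electronic energy at B3LYP-D3(BJ)/def2-SVP in the gas phase is 15.5 kcal/mol above the minimum at the reactant end of the path, with C7-N8 at 2.28 Å (bond order 0.03), N9-C7 at 1.43 Å (1.01).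

B: And where on the path does the transition state lie?

A: The transition state comes at 72% of the stretch of the path in which the bonds change. The blind forecast that the transition state would be late holds: judged by how far the bond changes have come, the transition state is late.

B: How high is that saddle point?

A: The calculation gives a barrier of 72.2 kcal/mol in electronic energy above the minimum at the reactant end of the path at B3LYP-D3(BJ)/def2-SVP in the gas phase. Beside it stands a barrier of 71.7 kcal/mol in electronic energy above the minimum at the reactant end of the path at ωB97M-V/def2-TZVP//B3LYP-D3(BJ)/def2-SVP in the gas phase. The blind forecast of 38.0 kcal/mol for the barrier in electronic energy above the minimum at the reactant end of the path at B3LYP-D3(BJ)/def2-SVP in the gas phase came out 34.2 kcal/mol too low.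

B: Do C7-N8 and N9-C7 change together or one after the other?

A: The blind forecast that C7-N8 would change before N9-C7 along the path does not hold: along the path N9-C7 and C7-N8 change together. N9-C7 reaches half of its change at 63% of the stretch of the path in which the bonds change, and C7-N8 reaches half of its change at 66% of that stretch. N9-C7 and C7-N8 are about equally far along at the transition state.

B: What of the shape of the path?

A: The blind forecast that the path would run in two stages does not hold: the path has a single stage.

B: Now C7 between N8 and N9, at the close of the stretch: what are the two bonds there?

A: At 99% of the stretch of the path in which the bonds change the electronic energy at B3LYP-D3(BJ)/def2-SVP in the gas phase is 51.3 kcal/mol above the minimum at the reactant end of the path, with C7-N8 at 1.50 Å (bond order 0.87), N9-C7 at 2.13 Å (0.12). The point at 99% of that stretch is not the path's end: its energy stands 27.6 kcal/mol above the minimum at the product end of the path. For the whole step the calculation finds a reaction energy of 23.7 kcal/mol in electronic energy between the minima at the two ends of the path at B3LYP-D3(BJ)/def2-SVP in the gas phase.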